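The bonds to make and break come from the drawn step, `FC(F)(F)c1ccc(C[CH:2]=[O+:3][BH3-:5])cc1>>FC(F)(F)c1ccc(C[CH2:2][O:3][BH2:5])cc1`: H5-C2 forms and B5-H5 breaks. As drawn, from left to right, this step is a hydride shift from boron to carbon in the Lewis adduct of a borane and a carbonyl compound. On the left, C2 carries one hydrogen, a methylene link to the ring and a double bond to O3, which bears a formal plus charge. O3 is also bonded to B5, which carries three hydrogens and a formal minus charge. On the right both formal charges are gone: the former H5 is bonded to C2, B5 keeps two hydrogens, and C2-O3 drops to a single bond. H5 has to travel between two atoms that are both bonded to O3. The benzene ring with its trifluoromethyl group is drawn alike on both sides.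

How high is the pass between these two structures? Does its height stay put when the energy is counted another way? And where does the step end up?

Any answer needs a convention first: unless something else is named, an energy here is an electronic energy at ωB97M-V/def2-TZVP on geometries from B3LYP-D3(BJ)/def2-SVP in the gas phase, and a barrier is counted from the reactant at its lowest located minimum. The step faces a 13.4 kcal/mol barrier in electronic energy above the reactant at its lowest located minimum at ωB97M-V/def2-TZVP//B3LYP-D3(BJ)/def2-SVP in the gas phase. Zero-point energy is the next thing to bring in, and the calculation has a 12.1 kcal/mol barrier in electronic energy with zero-point energy above the reactant at its lowest located minimum at ωB97M-V/def2-TZVP//B3LYP-D3(BJ)/def2-SVP in the gas phase. Passing on to enthalpy, the step shows an 11.9 kcal/mol barrier in enthalpy above the reactant at its lowest located minimum at ωB97M-V/def2-TZVP//B3LYP-D3(BJ)/def2-SVP in the gas phase. Free energy comes next, and here the calculation arrives at a 12.3 kcal/mol barrier in free energy (harmonic, 1 atm) above the reactant at its lowest located minimum at ωB97M-V/def2-TZVP//B3LYP-D3(BJ)/def2-SVP in the gas phase.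

Grimme's treatment of low modes gives each vibration an entropy between that of a harmonic oscillator and that of a free rotor, the softer the vibration the closer to the rotor, and leaves zero-point energy and enthalpy harmonic. Treated that way, the step has a 12.3 kcal/mol barrier in free energy (low modes after Grimme, 1 atm) above the reactant at its lowest located minimum at ωB97M-V/def2-TZVP//B3LYP-D3(BJ)/def2-SVP in the gas phase.

The standard state remains. Switching it gives a 12.3 kcal/mol barrier in free energy (harmonic, 1 M) above the reactant at its lowest located minimum at ωB97M-V/def2-TZVP//B3LYP-D3(BJ)/def2-SVP in the gas phase. Switching it with the low modes treated after Grimme gives a 12.3 kcal/mol barrier in free energy (low modes after Grimme, 1 M) above the reactant at its lowest located minimum at ωB97M-V/def2-TZVP//B3LYP-D3(BJ)/def2-SVP in the gas phase.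

That leaves the end of the path. The step runs to a reaction energy in electronic energy between the minima at the two ends of the path at ωB97M-V/def2-TZVP//B3LYP-D3(BJ)/def2-SVP in the gas phase that comes to -39.8 kcal/mol. The same path shows a reaction energy in electronic energy between the minima at the two ends of the path at B3LYP-D3(BJ)/def2-SVP in the gas phase that comes to -39.1 kcal/mol.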